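The reactant end of the path holds two molecules, `Fc1c(F)c(F)c(-[c:9]2nc[cH:3][n:6][n:7]2)c(F)c1F` and `[CH:8]#[C:4]c1cccs1`. One is a six-membered ring of three carbon and three nitrogen atoms. In that ring N6 and N7 are neighbours, C9 is bonded to N7 and to a further ring nitrogen, and C3 is bonded to N6 and carries a hydrogen atom. C9 also carries a benzene ring with five fluorine atoms. The other molecule is a thiophene ring with a carbon-carbon triple bond attached: C4 is bonded to the thiophene ring, and C8 is the terminal carbon with its hydrogen atom.

The step as drawn is `Fc1c(F)c(F)c(-[c:9]2nc[cH:3][n:6][n:7]2)c(F)c1F.c1csc([C:4]#[CH:8])c1>>Fc1c(F)c(F)c(-[c:9]2nc[cH:3][c:4](-c3cccs3)[cH:8]2)c(F)c1F.[N:6]#[N:7]`. Reading across, two bonds form and two break. C9-C8 forms, joining the terminal carbon to the carbon with the fluorinated ring. C3-C4 forms, joining the carbon with the thiophene ring to the ring carbon with the hydrogen atom. C9-N7 and N6-C3 break, and N6 and N7 leave as dinitrogen. The new six-membered ring holds C9, C8, C4 and C3, along with the two atoms of the old ring that lie between C3 and C9, one of them the remaining nitrogen. C3 and C8 keep their hydrogen atoms.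

As drawn, from left to right, this step is a Diels-Alder reaction of a triazine or pyridazine with an alkyne in which dinitrogen leaves in the same kinetic step. From the saddle point the path followed at this level leads down to the aromatic ring and dinitrogen and passes the bicyclic adduct's geometry without stopping at a minimum.

For what comes next, unless the sentence names something else, read every energy as electronic energy at B3LYP-D3(BJ)/def2-SVP in the gas phase and every barrier as measured from the complex of the two partners. By bond order is meant the Wiberg bond order in the IAO basis.

Between the two ends, where does the transition state lie? The transition state lies at 18% of the stretch of the path in which the bonds change.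

How high is that saddle point? In the calculation, the climb comes to a barrier of 29.3 kcal/mol in electronic energy above the complex of the two partners at B3LYP-D3(BJ)/def2-SVP in the gas phase, and beside it stands a barrier of 30.8 kcal/mol in electronic energy above the complex of the two partners at ωB97M-V/def2-TZVP//B3LYP-D3(BJ)/def2-SVP in the gas phase.

How far have the four forming and breaking bonds moved at that saddle point? At the transition state the four forming and breaking bonds stand, on average, at 21% of their change in bond order; under 40% counts as early and over 60% as late, so it is early; the per cent of the stretch measures something else, the place on the way.

Now to the ring carbons C9 and C3, the atoms that bond to C8 and C4. The point at 26% of the stretch of the path in which the bonds change has an electronic energy at B3LYP-D3(BJ)/def2-SVP in the gas phase of 25.3 kcal/mol above the complex of the two partners, with 1.94 Å for C9-C8 (bond order 0.61), 2.06 Å for C3-C4 (0.51), 1.44 Å for C9-N7 (1.06), 1.40 Å for N6-C3 (1.16).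

Do C9-C8 and C3-C4 change together or one after the other? Along the path C9-C8 and C3-C4 change together.

Where in the stretch does each of the two reach the middle of its change? C9-C8 is half changed at 30% of the stretch of the path in which the bonds change, and C3-C4 is half changed at 33% of that stretch.

And how do the two breaking bonds, C9-N7 and N6-C3, stand against the new ones? Along the path C9-C8 changes before C9-N7, and along the path C3-C4 changes before N6-C3.

Where do these two reach the middle of their change? C9-N7 is half changed at 60% of the stretch of the path in which the bonds change, and N6-C3 is half changed at 66% of that stretch. The path runs in two stages through a single transition state, with no minimum between them.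

Now to C9-N7 and N6-C3, the bonds that tie N7 and N6 to the ring. The point at 98% of the stretch of the path in which the bonds change has an electronic energy at B3LYP-D3(BJ)/def2-SVP in the gas phase of 56.1 kcal/mol below the complex of the two partners, with 1.43 Å for C9-C8 (bond order 1.30), 1.42 Å for C3-C4 (1.31), 2.32 Å for C9-N7 (0.08), 2.28 Å for N6-C3 (0.10).

The path goes on beyond the point at 98% of that stretch: the energy there is still 40.0 kcal/mol above the minimum at the product end of the path. The calculation gives a reaction energy of -96.1 kcal/mol in electronic energy between the minima at the two ends of the path at B3LYP-D3(BJ)/def2-SVP in the gas phase.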